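How does `C[CH2:2][C:9](C)(O)[NH:6][OH:3]>>C[CH2:2][NH:6][C:9](C)(O)[OH:3]` run, and what does the calculation say about it?

Let's start with what the drawing gives us. In the reactant, C9 carries a methyl group, a hydroxyl group, the ethyl group through its methylene carbon C2, and N6. N6 carries one hydrogen and O3, a hydroxyl oxygen. In the drawn product, the ethyl group sits on N6 and O3 sits on C9, so C9 bears two hydroxyl groups. Two bonds form, C2-N6 and C9-O3, and two break, C9-C2 and N6-O3. At the transition state the reacting atoms form a ring of four atoms.

Now, what would you predict from that alone? One would expect N6-O3 to be the weakest link and to stretch ahead of the others. The forecaster reasoned that the nitrogen, left electron-poor, would pull C2 across from C9. The forecaster reasoned that O3 would swing onto C9 only once the ethyl group had largely migrated, so C9-C2 should change ahead of C9-O3. The forecaster pictured a path in two stages, with alkyl migration followed by capture of the oxygen by carbon. It expected a central transition state. The forecaster reasoned that the two shifting groups would have to pass each other with neither heteroatom charged. It thought that the hydroxyl on C9 would make the barrier affordable by donating into the emerging empty orbital.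

Now we can bring in numbers. The level is B3LYP-D3(BJ)/def2-SVP in the gas phase and the energies are given in electronic energy, unless something else is named; a barrier is counted from the minimum at the reactant end of the path. By bond order is meant the Wiberg bond order in the IAO basis.

Look at C9-C2 and N6-O3 on the way up. At 23% of the stretch of the path in which the bonds change the electronic energy at B3LYP-D3(BJ)/def2-SVP in the gas phase is 63.8 kcal/mol above the minimum at the reactant end of the path, with C2-N6 at 2.27 Å (bond order 0.10), C9-O3 at 2.35 Å (0.04), C9-C2 at 2.02 Å (0.63), N6-O3 at 1.87 Å (0.69).

Where does the transition state lie? The transition state comes at 43% of the stretch of the path in which the bonds change. The blind forecast that the transition state would be central holds: judged by how far the bond changes have come at the transition state, 46% on average (under 40% early, over 60% late), the transition state is central; the per cent of the stretch says where it lies on the way, which is another measure.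

How high is the saddle point? The calculation arrives at a barrier in electronic energy above the minimum at the reactant end of the path at ωB97M-V/def2-TZVP//B3LYP-D3(BJ)/def2-SVP in the gas phase that comes to 86.5 kcal/mol. Next to it stands a barrier in electronic energy above the minimum at the reactant end of the path at B3LYP-D3(BJ)/def2-SVP in the gas phase that comes to 80.5 kcal/mol. The blind forecast of 45.0 kcal/mol for the barrier in electronic energy above the minimum at the reactant end of the path at B3LYP-D3(BJ)/def2-SVP in the gas phase came out 35.5 kcal/mol too low.

Do the two breaking bonds change together or one after the other? Along the path C9-C2 and N6-O3 change together. So the guess that N6-O3 would stretch ahead of all the other bonds does not hold. For the two bonds at C9, C9-C2 reaches half of its change at 32% of the stretch of the path in which the bonds change, and C9-O3 reaches half of its change at 64% of that stretch. As for the sequence, the blind forecast that C9-C2 would change before C9-O3 along the path holds: along the path C9-O3 lags behind C9-C2. The forecast that the path would run in two stages does not hold: the path runs in one stage.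

Turn now to the new bonds, C2-N6 and C9-O3. At 99% of the stretch of the path in which the bonds change the electronic energy at B3LYP-D3(BJ)/def2-SVP in the gas phase is 4.6 kcal/mol below the minimum at the reactant end of the path, with C2-N6 at 1.57 Å (bond order 0.95), C9-O3 at 1.73 Å (0.80), C9-C2 at 2.43 Å (0.01), N6-O3 at 2.36 Å (0.03). At 99% of that stretch the path is not yet at its end: the energy there lies 28.6 kcal/mol above the minimum at the product end of the path. The step has a reaction energy of -33.2 kcal/mol in electronic energy between the minima at the two ends of the path at B3LYP-D3(BJ)/def2-SVP in the gas phase.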